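Let us start from the drawing, with what sits on and next to the reacting atoms: `N#CC[C:5]1=[CH:6][C@@H:3](c2ccccc2)[N:2]=[N:1][CH2:9]1>>N#CC[C:5](/[CH:6]=[CH:3]/c1ccccc1)=[CH2:9].[N:2]#[N:1]`. As drawn, from left to right, this step is a retro-Diels-Alder loss of dinitrogen from a 3,6-dihydropyridazine to a diene.

What do you see on the left? One molecule, built on a six-membered ring with one carbon-carbon double bond and one nitrogen-nitrogen double bond. Read round it and you meet C3, N2, N1, C9, C5 and C6, and C6 closes back onto C3. Which groups sit where? C3 carries a phenyl group and one hydrogen, and it is drawn as a stereocentre. C9 is a ring methylene group, with two hydrogens as its only substituents. Next to C9 stands C5, which carries a cyanomethyl group, a methylene bearing a cyano group. C6 carries one hydrogen.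

And on the right? You now have two separate molecules. One is dinitrogen. The other is an open-chain diene with a methylene end at C9, and its chain runs on through C5 and C6 to C3, which keeps its phenyl group. The phenyl group and C5 stand trans across the new double bond, and C3 is a stereocentre no longer.

Which bonds are gone? Two bonds break, C3-N2 and C9-N1. Which are new? No pair of atoms that stood apart on the left is joined on the right; the new bonds are new in their order. N1-N2 rises to a triple bond. C3-C6 rises to a double bond, and C5-C9 rises to a double bond. C6-C5 drops to a single bond.

The two levels differ in how the energy is computed, not in the structures: the geometries are those of B3LYP-D3(BJ)/def2-SVP; the energies are electronic, in the gas phase; by reaction energy is meant the difference between the separate, relaxed molecules of the two sides. This step's reaction energy is -36.8 kcal/mol at B3LYP-D3(BJ)/def2-SVP and -40.3 kcal/mol at ωB97M-V/def2-TZVP; that is a shift of -3.5 kcal/mol. In this class, with 345 steps counted, the shift has a median of -5.0 kcal/mol, eight of ten from -6.5 kcal/mol to -3.4 kcal/mol; this step, one of those counted, lies inside that span. For a further step in this class, take 5.0 kcal/mol off its reaction energy at B3LYP-D3(BJ)/def2-SVP to estimate the one at ωB97M-V/def2-TZVP; 1.6 kcal/mol is the margin, that span's farthest reach from its median; the margin tells how well the one level can stand in for the other in this class, not how accurate either is. Applied to this step, the rule turns -36.8 kcal/mol into -41.8 kcal/mol (less 5.0 kcal/mol); the calculation at ωB97M-V/def2-TZVP has -40.3 kcal/mol; the two values lie 1.5 kcal/mol apart, inside the margin.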